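`N#CC[N:9]=[N+:8]=[N-:1].CC(C)(C)[CH:3]=[CH2:4]>>CC(C)(C)[C@H:3]1[N:1]=[N:8][N:9](CC#N)[CH2:4]1`

`N#CC[N:9]=[N+:8]=[N-:1].CC(C)C[CH:3]=[CH2:4]>>CC(C)C[C@@H:3]1[N:1]=[N:8][N:9](CC#N)[CH2:4]1`

Taken from left to right as drawn, the one reaction is a 1,3-dipolar cycloaddition of an azide to an alkene and so is the other.

The single change between the two reactions is the group on C3: a tert-butyl group in the tert-butyl member, an isobutyl group in the isobutyl member. On the left-hand side of each stand two molecules: the same azide in both, with its nitrogen chain N9, N8, N1 and a cyanomethyl group on N9, and a terminal alkene with the double bond C4-C3, C4 being the methylene end. On the right-hand side of each stands one molecule, a five-membered ring of N1, N8, N9, C4 and C3. The right-hand side has two bonds that the left-hand side lacks: N9-C4 and N1-C3. N9-N8 drops to a single bond, and C4-C3 drops to a single bond. The formal charges drawn on N8 and N1 are gone. In both members the changed group stands on C3, an atom whose bonds change, on either side of the reaction: on an alkene carbon at the left, on the ring carbon bonded to N1 at the right. In the tert-butyl member the atom attached to C3 is a carbon carrying three methyl groups. In the isobutyl member the atom attached to C3 is a methylene carbon, and the branch point with its two methyl groups stands one atom further off.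

Lower means further towards the negative; at 1.0 kcal/mol or less apart, two reaction energies are too close to call; right-hand side less left-hand side, taken between the separate, relaxed molecules of the two sides: that is either member's reaction energy; the reaction energies compared are electronic ones, for the gas phase; at neither level is a structure relaxed again: reactants and products stand as optimised at B3LYP-D3(BJ)/def2-SVP.

The reaction energies at B3LYP-D3(BJ)/def2-SVP are -34.1 kcal/mol (the tert-butyl member) and -32.2 kcal/mol (the isobutyl member): the tert-butyl member is lower in reaction energy by 1.9 kcal/mol.

At B3LYP-D3(BJ)/def2-TZVP the tert-butyl member shows a reaction energy of -26.9 kcal/mol, the isobutyl member one of -25.9 kcal/mol: too close to call, the difference being 1.0 kcal/mol.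

Run the isobutyl member's reaction forwards and the tert-butyl member's backwards, on paper: the energy of that exchange is the isobutyl member's reaction energy less the tert-butyl member's.

The shifts from B3LYP-D3(BJ)/def2-SVP to B3LYP-D3(BJ)/def2-TZVP are +7.2 kcal/mol (the tert-butyl member) and +6.3 kcal/mol (the isobutyl member); the difference between the two changes by 0.9 kcal/mol, from +1.9 kcal/mol to +1.0 kcal/mol.

For this class the count runs over 490 pairs, which draw on 505 reactions: a reaction energy shifts by 6.8 kcal/mol in the median, a difference by 0.4 kcal/mol (sizes only); eight in ten differences change by 0.9 kcal/mol at most; ranking is possible at B3LYP-D3(BJ)/def2-SVP for 350 pairs: at B3LYP-D3(BJ)/def2-TZVP the ranking comes out the same in 299, opposite in 1, too close to call in 50; this pair is part of that count.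

Looking ahead to the next pair of this class, the difference at B3LYP-D3(BJ)/def2-SVP serves as the estimate at B3LYP-D3(BJ)/def2-TZVP, to within 0.9 kcal/mol eight times out of ten; of the 350 ranked pairs the ranking survives in 299; the 0.4 kcal/mol of a difference compares with 6.8 kcal/mol for a reaction energy on its own: at least double; what is measured is the change of level, not the error of either level.

For this pair the rule is off by 0.9 kcal/mol, a miss within the 0.9 kcal/mol that covers eight pairs in ten; at B3LYP-D3(BJ)/def2-SVP the lower reaction energy belongs to the tert-butyl member; at B3LYP-D3(BJ)/def2-TZVP the call is too close.

How often such an estimate holds was counted on some computed cases of the class; for further cases it may hold less often.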